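Which bonds have to change when `CO[C:6]1=[N:1][C@@H:5](c2cccnc2)[CH2:7]1>>CO[C:6](/[N:1]=[CH:5]/c1cccnc1)=[CH2:7]` is read from left to right?

Start with the bonds. C7-C5 is the one bond that breaks. C7-C6 rises to a double bond, N1-C5 rises to a double bond, and C6-N1 drops to a single bond. No new bond appears between atoms that were unconnected in the reactant.

The step drawn here, read from left to right, is a four-electron ring opening of a 1-azetine.

Now take the reactant atom by atom, as `CO[C:6]1=[N:1][C@@H:5](c2cccnc2)[CH2:7]1` draws it. Its four-membered ring runs from N1 to C5, on to C7, on to C6, and closes back on N1. The ring holds one double bond, C6-N1. C6 carries a methoxy group outside the ring, bound through oxygen, and it has no hydrogen. C5 carries one hydrogen and a pyridine ring, attached through the carbon meta to the pyridine nitrogen. With N1 and C7 as its other neighbours, C5 has four different groups on it, so it is a stereocentre, and the drawing gives one configuration. C7 is a methylene carbon that stands between C5 and C6. N1 has no hydrogen and no substituent of its own.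

Some things stay out of the list of changes. No hydrogen passes from one atom to another, and the bonds of the pyridine ring and of the methoxy group stay as they are.

In the product, `[CH2:7]=[C:6](/[N:1]=[CH:5]/c1cccnc1)OC`, the four-membered ring is gone and an open chain of C7, C6, N1 and C5 takes its place, with two double bonds. C7 is now a terminal methylene end, C6 bears the methoxy group between its two chain neighbours, and C5 bears its hydrogen and the pyridine ring and is a stereocentre no more. The new double bond at C5 is drawn with C6 and the pyridine ring trans across it.

Counted from the reactant at its lowest located minimum; in this class one molecule passes through the saddle point; all at B3LYP-D3(BJ)/def2-SVP, geometries and harmonic frequencies too, as an ideal gas at 298.15 K and 1 atm.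

From electronic to Gibbs free energy a barrier adds three changes: zero-point energy, thermal enthalpy, and entropy times minus the temperature.

This reaction's barrier: 29.5 kcal/mol in electronic energy, 28.2 kcal/mol in free energy; the correction is -1.3 kcal/mol.

Over 329 counted reactions of the class: a median of -1.6 kcal/mol, -2.4 kcal/mol to -1.1 kcal/mol for four in five; here it lies inside that range.

For a further reaction of the class: its electronic barrier less 1.6 kcal/mol, margin 0.8 kcal/mol: enough in at least four of five counted reactions.

For this reaction the median correction gives 27.9 kcal/mol, the computed barrier 28.2 kcal/mol: a gap of 0.3 kcal/mol, inside the margin.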